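`c1coc([CH2:4][OH:3])n1.C1CC1[CH:8]=[O:6]>>c1coc([CH:4]=[O:3])n1.C1CC1[CH2:8][OH:6]`

`c1coc([CH2:4][OH:3])n1.COC[CH:8]=[O:6]>>c1coc([CH:4]=[O:3])n1.COC[CH2:8][OH:6]`

Each of the two reactions drawn here, read from left to right, is an uncatalysed transfer of two hydrogens from an alcohol to a carbonyl group.

One group is the single change between the two structures: the group on C8, a cyclopropyl ring in the cyclopropyl member and a methoxymethyl group in the methoxymethyl member. C8 is the aldehyde carbon, and the group is bonded straight to it, which puts the group on a reacting atom that takes on a new bond. In the methoxymethyl group, the ether oxygen stands one carbon out from C8. The alcohol partner is identical in both members: a five-membered oxazole ring with a hydroxymethyl group on the ring carbon between the ring oxygen and the ring nitrogen. That side-chain carbon is C4, carrying H4 and the hydroxyl oxygen O3, and H3 sits on O3. The aldehyde partner has C8 double-bonded to O6. In both members H4-C4 breaks and H4-C8 forms, while O3-H3 breaks and H3-O6 forms. C4-O3 rises to a double bond and C8-O6 drops to a single bond. Products: the oxazole ring ends up carrying an aldehyde group in both members, alongside cyclopropylmethanol in the cyclopropyl member and the monomethyl ether of ethylene glycol in the methoxymethyl member.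

Both kinds of energy rest on the geometries computed at B3LYP-D3(BJ)/def2-SVP, and the harmonic frequencies are computed there too; at 1.0 kcal/mol or less a gap counts as too close to call; all barriers here come from one level, B3LYP-D3(BJ)/def2-SVP, in the gas phase; both members' barriers are counted from the separated molecules; 298.15 K and 1 atm, ideal gas, are the conditions of the free energies; two freely moving molecules have become one body at the saddle point, which trades translation and rotation for vibration, and the free energy counts this trade where the electronic energy does not. In electronic energy one finds a barrier of 23.2 kcal/mol for the cyclopropyl member and of 17.6 kcal/mol for the methoxymethyl member; the methoxymethyl member's is the lower by 5.6 kcal/mol. The cyclopropyl member's barrier stands at 33.3 kcal/mol and the methoxymethyl member's at 29.1 kcal/mol in free energy, a gap of 4.2 kcal/mol with the methoxymethyl member as the lower. Going from electronic energy to free energy, the barrier of the cyclopropyl member moves by +10.1 kcal/mol, that of the methoxymethyl member by +11.5 kcal/mol; the methoxymethyl member's barrier less the cyclopropyl member's makes a gap of -5.6 kcal/mol before the change and of -4.2 kcal/mol after, a move of 1.4 kcal/mol. Among 251 counted pairs that 227 reactions of the class form, barriers move by 9.8 kcal/mol in the median, gaps by 0.5 kcal/mol, each taken without its sign; in eight of ten pairs the gap moves by 0.9 kcal/mol at most; counted over the 135 pairs whose gap is called in electronic energy: the same order in free energy in 109, the other order in none, too close to call in 26; this pair is one of those counted. For a further pair of this class, the gap in free energy is estimated as the gap in electronic energy, plus or minus 0.9 kcal/mol in eight cases of ten; against a gap's 0.5 kcal/mol, a barrier's own median move is 9.8 kcal/mol: twice as much or more; these numbers are on the change of the kind of energy alone, not on how true the harmonic treatment is. This pair's gap moves by 1.4 kcal/mol, beyond the allowance of 0.9 kcal/mol; the pair's order holds: the methoxymethyl member has the lower barrier in electronic energy and in free energy.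

How often such an estimate holds was counted on some computed cases of the class; for further cases it may hold less often.

Outside that comparison, on the same geometries, the more reliable ωB97M-V/def2-TZVP gives electronic barriers of 32.5 kcal/mol for the cyclopropyl member and 28.2 kcal/mol for the methoxymethyl member.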